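Notes for later, starting from the drawing: `C[N+:1]([C-:7](c1c(F)c(F)c(F)c(F)c1F)[CH:9]=[CH2:8])=[CH2:5]>>C[N:1]1[C:7](c2c(F)c(F)c(F)c(F)c2F)=[CH:9][CH2:8][CH2:5]1`. On the left, N1 carries a methyl group and a formal plus charge, and it is double-bonded to C5, a methylene end. C7, the other carbon on N1, carries the formal minus charge. Two groups sit on C7: a pentafluorophenyl ring, with fluorine on all five of its free ring positions, and a vinyl group, attached through C9 and ending in the methylene carbon C8. Neither C5 nor C8 bears anything but hydrogen beyond its chain neighbour. Reading along the backbone gives an open chain, C5, N1, C7, C9, C8, with a methylene carbon at each end, a double bond at each end, and the two formal charges in the middle. In this step the two ends of the chain meet: C5-C8 forms. The new bond comes with a shift of the double bonds: N1-C5 drops to a single bond, C9-C8 drops to a single bond, and C7-C9 rises to a double bond. The product has a new five-membered ring and carries no formal charges. In that ring C5 and C8 are adjacent methylene carbons, N1 has three single bonds, and C7 and C9 are the two alkene carbons.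

Of this reaction's class 39 reactions are computed by us and summarised on a card (the numbers of one class's reactions, counted together); each is, as drawn, a 1,5-electrocyclisation of a C-vinyl azomethine ylide; they all start from an N-methyl azomethine ylide with a CH2 end and with a vinyl group and a second group on its other carbon. All energies here are electronic, at ωB97M-V/def2-TZVP//B3LYP-D3(BJ)/def2-SVP in the gas phase, and a barrier is measured from the minimum at the reactant end of the path. Half of the card's barriers lie under 7.2 kcal/mol, half over it; the middle eight tenths reach from 6.1 kcal/mol to 8.2 kcal/mol. How far the median of the others carries as an estimate, the members show: left out in turn and given it, they are missed by 0.7 kcal/mol on the mean; for 97% of them it lies within two kcal/mol. Estimated from the other members alone, this reaction's barrier is 7.2 kcal/mol. Computed, this reaction's barrier comes to 9.0 kcal/mol. That lies over the upper end of the span of the card's middle eight tenths. 1.8 kcal/mol too low: so the estimate came out, a miss larger than the card's mean error of 0.7 kcal/mol. At the saddle point, for C5-C8 the card's middle eight tenths run from 2.44 Å to 2.48 Å, the card's estimate is 2.45 Å, the calculated length 2.41 Å.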